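`N#C/[CH:1]=[CH:8]/[CH:5]=[CH2:3].COC(=O)[CH:6]=[CH2:7]`

What has to be known before anyone may say "the barrier" of this step? Start with the ring of six reacting atoms at the transition state: C1, C8, C5, C3, C7 and C6. The diene `[CH2:3]=[CH:5]/[CH:8]=[CH:1]/C#N` carries its cyano group on C1, and the alkene `[CH2:7]=[CH:6]C(=O)OC` carries its ester group on C6. Two bonds form, C3-C7 and C1-C6. C5-C8 rises to a double bond. C3-C5 drops to a single bond, and so do C8-C1 and C7-C6. The product `COC(=O)[C@H]1CCC=C[C@H]1C#N` holds a six-membered carbon ring. The shape at the saddle point is endo, with the diene s-cis.

How high is this one saddle point, and in which kind of energy, counted from where? A convention comes before any number: barriers are counted from the separated molecules; unless something else is named they are given in electronic energy, in the gas phase, at ωB97M-V/def2-TZVP//B3LYP-D3(BJ)/def2-SVP. In that convention the calculation gives a barrier in electronic energy above the separated molecules at ωB97M-V/def2-TZVP//B3LYP-D3(BJ)/def2-SVP in the gas phase that comes to 16.5 kcal/mol.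

What does the zero-point energy do to this? The answer is a barrier in electronic energy with zero-point energy above the separated molecules at ωB97M-V/def2-TZVP//B3LYP-D3(BJ)/def2-SVP in the gas phase that comes to 18.5 kcal/mol. And the enthalpy? Here the step has a barrier in enthalpy above the separated molecules at ωB97M-V/def2-TZVP//B3LYP-D3(BJ)/def2-SVP in the gas phase that comes to 17.6 kcal/mol. Next in line is the free energy, for which the computed value is a barrier in free energy (harmonic, 1 atm) above the separated molecules at ωB97M-V/def2-TZVP//B3LYP-D3(BJ)/def2-SVP in the gas phase that comes to 31.8 kcal/mol. How are the low modes handled? Treated the other way, they lead to a barrier in free energy (low modes after Grimme, 1 atm) above the separated molecules at ωB97M-V/def2-TZVP//B3LYP-D3(BJ)/def2-SVP in the gas phase that comes to 32.4 kcal/mol.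

Which standard state is meant? The standard state of a free energy for dissolved species refers every species to unit molar concentration and not to the pressure of an ideal gas. With the harmonic treatment, that reference yields a barrier in free energy (harmonic, 1 M) above the separated molecules at ωB97M-V/def2-TZVP//B3LYP-D3(BJ)/def2-SVP in the gas phase that comes to 29.9 kcal/mol.

From where is the count started, and is there a second place to start it? For the other starting point the same saddle point shows a barrier in electronic energy above the complex of the two partners at ωB97M-V/def2-TZVP//B3LYP-D3(BJ)/def2-SVP in the gas phase that comes to 19.0 kcal/mol. How does the free energy look from that zero? The calculation finds a barrier in free energy (harmonic, 1 M) above the complex of the two partners at ωB97M-V/def2-TZVP//B3LYP-D3(BJ)/def2-SVP in the gas phase that comes to 23.5 kcal/mol.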